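Before any number is trusted, what do the drawn structures say? The reactant `C[C:7](=[O:4])/[C:3](N)=[C:8](/C)O` carries a ketone carbon, C7, with a methyl group and the oxygen O4 double-bonded to it. Next to it stands C3, which bears an amino group and is double-bonded to C8. C8 in turn holds a methyl group and a hydroxyl group. The four labelled atoms make a chain from O4 through C7 and C3 to C8.

The product `C[C:7]12[O:4][C:3]1(N)[C:8]2(C)O` joins this chain up twice. C8-C7 forms, and C3-O4 forms. C3-C8 drops to a single bond, and so does C7-O4. C7 and C3 now belong to two small rings at once, one of three carbons and one holding the oxygen. At the saddle point the reacting atoms form a ring of four atoms.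

What has to be known next? How high is the barrier of such a step, and how much does the answer depend on the level that is asked? The geometries were found at B3LYP-D3(BJ)/def2-SVP, and the other levels are single points on those structures. A convention comes before any energy: what follows is electronic energy at B3LYP-D3(BJ)/def2-SVP in the gas phase wherever nothing else is named, with each barrier counted from the minimum at the reactant end of the path.

The calculation gives an 81.2 kcal/mol barrier in electronic energy above the minimum at the reactant end of the path at B3LYP-D3(BJ)/def2-SVP in the gas phase. What do the other levels make of the same climb? As the calculation has it, with the saddle point and the minima on both sides kept as optimised at B3LYP-D3(BJ)/def2-SVP, the barrier in electronic energy above the minimum at the reactant end of the path in the gas phase comes to 80.8 kcal/mol at B3LYP/def2-SVP, 79.4 kcal/mol at M06-2X/def2-TZVP, 79.0 kcal/mol at ωB97M-V/def2-TZVP and 81.2 kcal/mol at B3LYP-D3(BJ)/def2-SVP.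

And where does the path end? The geometry's own level gives a reaction energy of 68.0 kcal/mol in electronic energy between the minima at the two ends of the path at B3LYP-D3(BJ)/def2-SVP in the gas phase. With the dispersion term left away the calculation gives a reaction energy of 66.9 kcal/mol in electronic energy between the minima at the two ends of the path at B3LYP/def2-SVP//B3LYP-D3(BJ)/def2-SVP in the gas phase. The next functional yields a reaction energy of 57.5 kcal/mol in electronic energy between the minima at the two ends of the path at M06-2X/def2-TZVP//B3LYP-D3(BJ)/def2-SVP in the gas phase. The third yields a reaction energy of 60.3 kcal/mol in electronic energy between the minima at the two ends of the path at ωB97M-V/def2-TZVP//B3LYP-D3(BJ)/def2-SVP in the gas phase.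

How large, then, is each shift of the barrier against the geometry's own level? Taking the levels in the same order, going from B3LYP-D3(BJ)/def2-SVP to B3LYP/def2-SVP//B3LYP-D3(BJ)/def2-SVP, in electronic energy in the gas phase, moves the barrier, counted from the minimum at the reactant end of the path, by 0.4 kcal/mol, which counts as about the same. Next, going from B3LYP-D3(BJ)/def2-SVP to M06-2X/def2-TZVP//B3LYP-D3(BJ)/def2-SVP, in electronic energy in the gas phase, lowers the barrier, counted from the minimum at the reactant end of the path, by 1.8 kcal/mol. Finally, going from B3LYP-D3(BJ)/def2-SVP to ωB97M-V/def2-TZVP//B3LYP-D3(BJ)/def2-SVP, in electronic energy in the gas phase, lowers the barrier, counted from the minimum at the reactant end of the path, by 2.2 kcal/mol.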